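How do this diazo compound and this alkyne turn into one ring, and which atoms do the joining?

Let us begin at the reactant end of the path, with the two structures and the product drawn beside them: `COC(=O)[C:4](S(C)(=O)=O)=[N+:8]=[N-:3].c1cc([C:9]#[CH:1])ccn1>>COC(=O)[C@@:4]1(S(C)(=O)=O)[N:8]=[N:3][C:9](c2ccncc2)=[CH:1]1`. Take the left side atom by atom. C4 carries the ester group and the methylsulfonyl group, and it is doubly bonded to N8. N8 is doubly bonded in turn to the terminal N3, with a formal positive charge on N8 and a formal negative charge on N3. In the other molecule, C9 stands on the pyridine ring and is triply bonded to C1, the terminal carbon that bears a hydrogen. The step drawn here, read from left to right, is a 1,3-dipolar cycloaddition of a diazo compound to an alkyne.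

Now read across to the right side of the drawing. Two bonds form there: C4-C1 and N3-C9. C4-N8 is a single bond on that side, and C1-C9 a double bond. The drawn product holds a ring of five atoms, C4, N8, N3, C9 and C1. C4 keeps both of its groups, and the pyridine ring stays on C9.

To follow the atoms between those two drawings, we need two conventions. What follows is electronic energy at B3LYP-D3(BJ)/def2-SVP in the gas phase wherever nothing else is named, with each barrier counted from the complex of the two partners. Charges are IAO charges and bond orders are Wiberg bond orders in the IAO basis.

Begin with the pair C4 and C1, and the pair N3 and C9, the atoms of the two new bonds. 25% into the stretch of the path in which the bonds change, the electronic energy at B3LYP-D3(BJ)/def2-SVP in the gas phase stands at 24.1 kcal/mol above the complex of the two partners; C4-C1 is 2.21 Å long (bond order 0.26), N3-C9 is 2.42 Å long (0.17).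

Where does the transition state lie? The transition state comes at 32% of the stretch of the path in which the bonds change. Judged by how far the bond changes have come, the transition state is early. How high is it? The calculation finds a 25.0 kcal/mol barrier in electronic energy above the complex of the two partners at B3LYP-D3(BJ)/def2-SVP in the gas phase. Beside it stands a 28.0 kcal/mol barrier in electronic energy above the complex of the two partners at ωB97M-V/def2-TZVP//B3LYP-D3(BJ)/def2-SVP in the gas phase.

Do the two new bonds change together or one after the other? Along the path N3-C9 lags behind C4-C1. Bond by bond, C4-C1 is half changed at 42% of the stretch of the path in which the bonds change, and N3-C9 is half changed at 57% of that stretch. The path runs in one stage.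

Now look once more at C4-C1 and N3-C9. 96% into the stretch of the path in which the bonds change, the electronic energy at B3LYP-D3(BJ)/def2-SVP in the gas phase stands at 21.2 kcal/mol below the complex of the two partners; C4-C1 is 1.52 Å long (bond order 1.01), N3-C9 is 1.58 Å long (0.96). At 96% of that stretch the path is not yet at its end: the energy there lies 16.6 kcal/mol above the minimum at the product end of the path. The step as a whole has a -37.8 kcal/mol reaction energy in electronic energy between the minima at the two ends of the path at B3LYP-D3(BJ)/def2-SVP in the gas phase.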